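The bonds that have to be made and broken stand in `C[S:4](C)=O.N#Cc1ccc([C:6](=[O:5])[O:8][OH:7])cc1>>C[S:4](C)(=O)=[O:7].N#Cc1ccc([C:6]([OH:5])=[O:8])cc1`: S4-O7 and H7-O5 form, while O7-H7 and O7-O8 break. In the same step C6-O5 drops to a single bond and O8-C6 rises to a double bond. As drawn, from left to right, this step is an oxidation of a sulfoxide to a sulfone by a peracid. Oxygen O7 thus ends on the sulfur S4, and H7 ends on O5, while O8 stays on C6. How high is the saddle point of this step? How many numbers can be quoted for that one structure, and what does each choice of energy, level and medium do to it?

Barriers are counted from the separated molecules; unless something else is named they are given in electronic energy, in the gas phase, at ωB97M-V/def2-TZVP//B3LYP-D3(BJ)/def2-SVP. For this saddle point the calculation gives a barrier of 15.0 kcal/mol in electronic energy above the separated molecules at ωB97M-V/def2-TZVP//B3LYP-D3(BJ)/def2-SVP in the gas phase. Zero-point energy is the next term to enter, and with it the step shows a barrier of 14.9 kcal/mol in electronic energy with zero-point energy above the separated molecules at ωB97M-V/def2-TZVP//B3LYP-D3(BJ)/def2-SVP in the gas phase. Enthalpy comes next, with a barrier of 15.0 kcal/mol in enthalpy above the separated molecules at ωB97M-V/def2-TZVP//B3LYP-D3(BJ)/def2-SVP in the gas phase. Free energy is the next kind, and the harmonic form has a barrier of 25.6 kcal/mol in free energy (harmonic, 1 atm) above the separated molecules at ωB97M-V/def2-TZVP//B3LYP-D3(BJ)/def2-SVP in the gas phase. The choice of standard state is open here as well, and the other one gives a barrier of 23.7 kcal/mol in free energy (harmonic, 1 M) above the separated molecules at ωB97M-V/def2-TZVP//B3LYP-D3(BJ)/def2-SVP in the gas phase. The treatment of low modes after Grimme gives each vibration an entropy lying between that of a harmonic oscillator and that of a free rotor, closer to the rotor the softer the vibration, while zero-point energy and enthalpy stay harmonic. With that treatment the calculation arrives at a barrier of 27.4 kcal/mol in free energy (low modes after Grimme, 1 atm) above the separated molecules at ωB97M-V/def2-TZVP//B3LYP-D3(BJ)/def2-SVP in the gas phase. The other standard state then gives a barrier of 25.5 kcal/mol in free energy (low modes after Grimme, 1 M) above the separated molecules at ωB97M-V/def2-TZVP//B3LYP-D3(BJ)/def2-SVP in the gas phase.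

What of the level of theory, with the structures left as they are? Keeping the structures of the saddle point and of the minima on both sides as B3LYP-D3(BJ)/def2-SVP gave them, the barrier in electronic energy above the separated molecules in the gas phase is 4.0 kcal/mol at B3LYP-D3(BJ)/def2-SVP, 4.6 kcal/mol at B3LYP-D3(BJ)/def2-TZVP, 7.8 kcal/mol at PBE0-D3(BJ)/def2-TZVP, 13.5 kcal/mol at ωB97X-D/def2-SVP and 15.0 kcal/mol at ωB97M-V/def2-TZVP. Within one functional, set against B3LYP-D3(BJ)/def2-SVP, B3LYP-D3(BJ)/def2-TZVP//B3LYP-D3(BJ)/def2-SVP moves the barrier, counted from the separated molecules, by 0.6 kcal/mol, which counts as about the same, both in electronic energy in the gas phase. Turning to a second functional, set against B3LYP-D3(BJ)/def2-SVP, PBE0-D3(BJ)/def2-TZVP//B3LYP-D3(BJ)/def2-SVP raises the barrier, counted from the separated molecules, by 3.8 kcal/mol, both in electronic energy in the gas phase. With a third functional, set against B3LYP-D3(BJ)/def2-SVP, ωB97X-D/def2-SVP//B3LYP-D3(BJ)/def2-SVP raises the barrier, counted from the separated molecules, by 9.5 kcal/mol, both in electronic energy in the gas phase.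

The medium comes last, with two continuum models for each of two solvents. Going from the gas phase to a conductor-like polarizable continuum model of acetonitrile at B3LYP-D3(BJ)/def2-SVP, in electronic energy, moves the barrier, counted from the separated molecules, by 0.7 kcal/mol, which counts as about the same, while going from the gas phase to the SMD (solvation model based on density) continuum model of acetonitrile at B3LYP-D3(BJ)/def2-SVP, in electronic energy, raises the barrier, counted from the separated molecules, by 1.1 kcal/mol. In the second solvent, going from the gas phase to a conductor-like polarizable continuum model of toluene at B3LYP-D3(BJ)/def2-SVP, in electronic energy, moves the barrier, counted from the separated molecules, by 0.3 kcal/mol, which counts as about the same, while going from the gas phase to the SMD (solvation model based on density) continuum model of toluene at B3LYP-D3(BJ)/def2-SVP, in electronic energy, moves the barrier, counted from the separated molecules, by 0.8 kcal/mol, which counts as about the same.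

Where does the step lead? The step has a reaction energy of -82.8 kcal/mol in electronic energy between the minima at the two ends of the path at ωB97M-V/def2-TZVP//B3LYP-D3(BJ)/def2-SVP in the gas phase. The path shows a reaction energy of -68.7 kcal/mol in electronic energy between the minima at the two ends of the path at B3LYP-D3(BJ)/def2-SVP in the gas phase.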